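The bonds to be made and broken stand in the labelled reaction `C[C@@:1]12[N:5]=[N:7][C@@H:8]([N:10]=[N:4]1)[C:11](CO)=[C:6]2C>>C[c:1]1[n:5][n:7][cH:8][c:11](CO)[c:6]1C.[N:10]#[N:4]`: C1-N4 and N10-C8 break, and no bond forms between atoms that were apart. As drawn, from left to right, this step is a retro-Diels-Alder loss of dinitrogen from the bicyclic adduct of an azine and an alkyne. The reactant, `C[C:6]1=[C:11](CO)[C@H:8]2[N:7]=[N:5][C@:1]1(C)[N:4]=[N:10]2`, is a bicycle whose bridgeheads are C1 and C8, joined by three bridges of two atoms each: N5 and N7, N4 and N10, C6 and C11. Bridgehead C1 carries a methyl group and bridgehead C8 a hydrogen; C6 carries a second methyl group and C11 a hydroxymethyl group. Each bridge is drawn with a double bond between its two atoms, and C1-N5, C1-C6, C8-N7 and C8-C11 are drawn as single bonds. On the product side stand two molecules. One, `C[c:1]1[n:5][n:7][cH:8][c:11](CO)[c:6]1C`, is a pyridazine: a six-membered ring with two adjacent nitrogens. Its ring runs C1, N5, N7, C8, C11, C6, with every ring bond drawn in one style. The other, `[N:10]#[N:4]`, is dinitrogen: N4 and N10, bonded to each other alone, joined by a triple bond. The energies are electronic, in the gas phase; a reaction energy is the difference between the separate, relaxed molecules of the two sides; the two levels differ in how the energy is computed, not in the structures: the geometries are those of B3LYP-D3(BJ)/def2-SVP. For this step the calculation gives a reaction energy of -58.2 kcal/mol at B3LYP-D3(BJ)/def2-SVP and of -62.2 kcal/mol at B3LYP-D3(BJ)/def2-TZVP: a shift of -4.0 kcal/mol. Within the class, over 54 counted steps, the median shift is -4.2 kcal/mol, with eight of ten between -4.8 kcal/mol and -4.0 kcal/mol; among those counted, this step lies at the upper end of that span. As to a further step of the class, take 4.2 kcal/mol off its reaction energy at B3LYP-D3(BJ)/def2-SVP to estimate the one at B3LYP-D3(BJ)/def2-TZVP, usually to within 0.6 kcal/mol (how far that span reaches from its median); such a margin covers the move from one level to the other and says nothing of the error left at the second. Worked on this step, -58.2 kcal/mol less 4.2 kcal/mol makes -62.4 kcal/mol; the calculation at B3LYP-D3(BJ)/def2-TZVP has -62.2 kcal/mol; the two values lie 0.2 kcal/mol apart, inside the margin; without the median shift the two values lie 4.0 kcal/mol apart.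

How often such an estimate holds was counted on some computed cases of the class; for further cases it may hold less often.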